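The bonds that have to be made and broken in `CO[C:4]1([O:7]C)[O:2][CH:3]1N>>CO[C:4](=[O:2])[CH:3](N)[O:7]C` are three, and a fourth changes its order: C3-O7 forms, C3-O2 and C4-O7 break, and C4-O2 rises to a double bond. Its class: steps of two public data sets, computed anew, in which bonds between the same elements form, break and change their order in the same pattern. The reactant `CO[C:4]1([O:7]C)[O:2][CH:3]1N` is a three-membered ring of two carbons and one oxygen: O2 bridges C3 and C4, and C3 and C4 are also bonded directly to each other. C4 bears no hydrogen. Beyond the ring it holds two methoxy groups, one attached through O7 and the other through an unlabelled oxygen that stays on C4 in the product. C3 bears one hydrogen and an amino group, and neither of these changes its attachment in the step. O7 keeps its methyl group, so the methoxy group as a whole passes from C4 to C3, the neighbouring carbon of the ring. O2 starts with two single bonds, one to each ring carbon, and it gives up the one to C3. The product `CO[C:4](=[O:2])[CH:3](N)[O:7]C` is an open chain, with the ring gone: C4 is now the carbon of an ester group, double-bonded to O2 and singly bonded to the unlabelled methoxy oxygen, and C3 now bears O7, the amino group and its hydrogen beside C4. As drawn, the two structures are isomers, with the same atoms in both, and neither carries a formal charge. The drawn structures carry no stereochemical marks. At the saddle point, the reacting atoms form a ring of four atoms. Electronic energies in the gas phase, barriers from the minimum at the reactant end of the path; both levels on geometries from B3LYP-D3(BJ)/def2-SVP. 20.1 kcal/mol at M06-2X/def2-TZVP, 17.0 kcal/mol at ωB97M-V/def2-TZVP: this step's barrier moves by -3.1 kcal/mol between the two. That move has a median of -3.6 kcal/mol in its class (112 steps computed alike) and runs from -5.0 kcal/mol to -2.8 kcal/mol in eight of ten: this step lies inside that span. A next step of this class computed alike: its barrier at M06-2X/def2-TZVP plus the class's median, give or take 1.4 kcal/mol, is what to expect at ωB97M-V/def2-TZVP: it held in eight of ten or more of these steps. On this step itself 20.1 kcal/mol with the median added gives 16.5 kcal/mol, 0.5 kcal/mol from the 17.0 kcal/mol at ωB97M-V/def2-TZVP: within that allowance; with nothing added the two barriers lie 3.1 kcal/mol apart; this step is one of the 112 steps counted.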